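`O=C[C@@H:9]1[O:5]C[CH2:8]1`

Notes to self on the bonds that change: C8-H9 forms, C9-H9 breaks, C9-C8 breaks. That is one new bond and two lost ones, all in the same step.

The reactant is `O=C[C@@H:9]1[O:5]C[CH2:8]1`, a four-membered ring made of O5, C9, C8 and one further methylene carbon. C9 carries H9 and the aldehyde group. The product is `[O-]C=[C:9]=[O+:5]C[CH3:8]`. The ring is gone there. C8 has picked up H9 and ends the chain as a methyl group, while C9 keeps only O5 and the former aldehyde carbon as neighbours. As drawn, C9-O5 and the bond from C9 to the former aldehyde carbon each rise to a double bond, the aldehyde C=O drops to a single bond, O5 bears a formal positive charge and the former aldehyde oxygen a formal negative one. At the saddle point C9, C8 and H9 are the three reacting atoms that make up a ring, and C9-O5 lies outside that ring.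

The saddle point and the minima on both sides of it were optimised at B3LYP-D3(BJ)/def2-SVP in the gas phase. Every other level in these notes is a single point on those geometries.

Questions to keep in mind when I come back to this. How high is the barrier for this hydrogen shift with ring opening? What does the dispersion term do to it? What does each of the other levels do to the number?

Convention for everything below: energies are given in electronic energy at B3LYP-D3(BJ)/def2-SVP in the gas phase, unless something else is named, and a barrier is counted from the minimum at the reactant end of the path.

Dispersion term to begin with: at B3LYP-D3(BJ)/def2-SVP, in electronic energy, the D3(BJ) dispersion term moves the barrier, counted from the minimum at the reactant end of the path, by 0.5 kcal/mol, which counts as about the same.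

Next the M06-2X single points: set against B3LYP-D3(BJ)/def2-SVP, M06-2X/def2-TZVP//B3LYP-D3(BJ)/def2-SVP raises the barrier, counted from the minimum at the reactant end of the path, by 2.2 kcal/mol, both in electronic energy in the gas phase.

Then the third of the other levels: set against B3LYP-D3(BJ)/def2-SVP, ωB97M-V/def2-TZVP//B3LYP-D3(BJ)/def2-SVP raises the barrier, counted from the minimum at the reactant end of the path, by 1.8 kcal/mol, both in electronic energy in the gas phase.

Now the barriers themselves, level by level: on the geometries optimised at B3LYP-D3(BJ)/def2-SVP, the saddle point's and those of the minima on both sides, the barrier in electronic energy above the minimum at the reactant end of the path in the gas phase comes to 77.9 kcal/mol at B3LYP-D3(BJ)/def2-SVP, 78.4 kcal/mol at B3LYP/def2-SVP, 80.1 kcal/mol at M06-2X/def2-TZVP and 79.7 kcal/mol at ωB97M-V/def2-TZVP.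

Reaction energies get their own paragraph, same order of levels. At the geometry's own level the calculation finds a reaction energy of 40.2 kcal/mol in electronic energy between the minima at the two ends of the path at B3LYP-D3(BJ)/def2-SVP in the gas phase. With the dispersion term left out, the step has a reaction energy of 40.3 kcal/mol in electronic energy between the minima at the two ends of the path at B3LYP/def2-SVP//B3LYP-D3(BJ)/def2-SVP in the gas phase. The next single points yield a reaction energy of 43.4 kcal/mol in electronic energy between the minima at the two ends of the path at M06-2X/def2-TZVP//B3LYP-D3(BJ)/def2-SVP in the gas phase. The remaining entry is a reaction energy of 43.1 kcal/mol in electronic energy between the minima at the two ends of the path at ωB97M-V/def2-TZVP//B3LYP-D3(BJ)/def2-SVP in the gas phase.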